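How does this five-membered ring lose carbon dioxide, and how high is the climb?

Look first at which groups sit on the reacting atoms in the drawing: `O=[c:2]1[o:8][n:9][c:6](-[c:7]2cccc(-c3cccc(F)c3)c2)[o:5]1>>O=[C:2]=[O:8].Fc1cccc(-c2ccc[c:7]([N:9]=[C:6]=[O:5])c2)c1`. The reactant has one five-membered ring with an aryl group on it. C2 carries the carbonyl oxygen and sits between O8 and O5. N9 stands between O8 and C6. C6 carries the aryl ring through C7, and that ring bears a fluorophenyl group at its meta position. On the product side, C2 and O8 stand in carbon dioxide, while C7 sits on N9 of the isocyanate, with N9 joined to C6 and C6 to O5.

The step drawn here, read from left to right, is a loss of carbon dioxide from a dioxazolone to an isocyanate (the Lossen type).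

One bond forms and three break: C7-N9 forms, and C7-C6, N9-O8 and C2-O5 break.

From these structures alone, what should happen? The forecaster reasoned that N9-O8 would be the weakest link in the ring. Its stretching should dominate the ascent, with C2-O5 lengthening in sympathy. The forecaster judged that ring opening would govern the transition state rather than the migration. That transition state should be early, with C7 still firmly on C6. Once carbon dioxide departed, the aryl group would migrate from C6 to N9. The forecaster expected C7-N9 to change before C7-C6 because the pi system of the aryl group could bridge C6 and N9. The forecaster pictured one transition state with two distinguishable stages, ring opening and then aryl migration. The barrier should reflect the cost of cleaving the nitrogen-oxygen bond, partly repaid by the developing carbon dioxide.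

Now walk along the path in the calculation. Throughout, energies are given in electronic energy at B3LYP-D3(BJ)/def2-SVP in the gas phase, unless something else is named, and a barrier is counted from the minimum at the reactant end of the path. Here the bond orders are of Wiberg's kind, in the IAO basis and the charges are IAO charges.

Where does the transition state lie? The transition state lies at 35% of the stretch of the path in which the bonds change. Look at N9-O8 and C2-O5 there: 35% into the stretch of the path in which the bonds change, the electronic energy at B3LYP-D3(BJ)/def2-SVP in the gas phase stands at 42.3 kcal/mol above the minimum at the reactant end of the path; C7-N9 is 2.14 Å long (bond order 0.17), C7-C6 is 1.53 Å long (0.84), N9-O8 is 1.94 Å long (0.35), C2-O5 is 2.10 Å long (0.21). The forecast that N9-O8 stretching would dominate does not hold at the transition state: C2-O5 is the further broken of the two.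

The calculation gives a barrier in electronic energy above the minimum at the reactant end of the path at B3LYP-D3(BJ)/def2-SVP in the gas phase that comes to 42.3 kcal/mol. Beside it stands a barrier in electronic energy above the minimum at the reactant end of the path at ωB97M-V/def2-TZVP//B3LYP-D3(BJ)/def2-SVP in the gas phase that comes to 44.9 kcal/mol. For the height, the blind forecast of 32.0 kcal/mol for the barrier in electronic energy above the minimum at the reactant end of the path at B3LYP-D3(BJ)/def2-SVP in the gas phase lies 10.3 kcal/mol under the calculated value. On the position of this saddle point, the blind forecast that the transition state would be early does not hold: judged by how far the bond changes have come, the transition state is central.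

Do the bonds change together or one after the other? Along the path C2-O5 changes before C7-N9, and along the path N9-O8 changes before C7-C6. As for C7-N9 and C7-C6, the blind forecast that C7-N9 would change before C7-C6 along the path stays open: the calculation does not settle it. The forecast that the path would run in two stages does not hold: the path has a single stage.

Now look at C7-N9 and C7-C6: 75% into the stretch of the path in which the bonds change, the electronic energy at B3LYP-D3(BJ)/def2-SVP in the gas phase stands at 4.4 kcal/mol above the minimum at the reactant end of the path; C7-N9 is 1.57 Å long (bond order 0.78), C7-C6 is 1.79 Å long (0.28), N9-O8 is 2.54 Å long (0.00), C2-O5 is 2.47 Å long (0.02).

At 75% of that stretch the path is not yet at its end: the energy there lies 50.2 kcal/mol above the minimum at the product end of the path. The step as a whole has a -45.8 kcal/mol reaction energy in electronic energy between the minima at the two ends of the path at B3LYP-D3(BJ)/def2-SVP in the gas phase.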